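At the reactant end of the path stands a single molecule, `C=C([N:3]=[O:5])[C:6](=C)[CH2:1][OH:4]`, with every bond still as drawn. Two neighbouring carbons of its chain each carry a terminal methylene group. One of them holds the nitroso group, N3 doubly bonded to O5. The other is C6, and it bears the hydroxymethyl arm, in which C1 is joined to O4 and O4 to H4. The products are `[O:4]=[CH2:1]` and `C=C1[N:3]([OH:5])[C:6]1=C`. Reading one side against the other gives the list of changes. C6-N3 forms and closes a three-membered ring made of N3, C6 and the carbon that already held the nitrogen. C1-C6 breaks and sets the arm free. O4-H4 breaks, and O5-H4 forms, so the hydrogen passes from one oxygen to the other. C1-O4 rises to a double bond in the departing fragment, and N3-O5 drops to a single bond. The reacting atoms C1, O4, H4, O5, N3 and C6 make up a ring of six atoms at the transition state.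

Three questions are open. Where in the stretch of bond change does the transition state lie? How high is the barrier? Does the hydrogen leave O4 as it arrives at O5, or does one of these events precede the other?

Two conventions are needed for the numbers: the level is B3LYP-D3(BJ)/def2-SVP in the gas phase and the energies are given in electronic energy, unless something else is named; a barrier is counted from the minimum at the reactant end of the path. In addition, by bond order is meant the Wiberg bond order in the IAO basis, by charge the IAO charge.

The place to look at the start of the stretch is the six-membered array itself: the distance from N3 to C6, the distance from H4 to O5, and the two bonds that are to be given up. The calculation gives the following there: 1% into the stretch of the path in which the bonds change, the electronic energy at B3LYP-D3(BJ)/def2-SVP in the gas phase stands at 16.9 kcal/mol above the minimum at the reactant end of the path; C6-N3 is 2.26 Å long (bond order 0.05), O5-H4 is 1.76 Å long (0.09), C1-C6 is 1.56 Å long (0.95), O4-H4 is 0.97 Å long (0.78).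

The next point of interest is the top of the profile, where the same four contacts are read again alongside the position of H4 between its two oxygens. According to the calculation, 55% into that stretch the energy stands at 75.7 kcal/mol; C6-N3 is 1.88 Å long (bond order 0.47), O5-H4 is 1.12 Å long (0.54), C1-C6 is 2.12 Å long (0.37), O4-H4 is 1.34 Å long (0.32). This point is the saddle point itself, as the transition state comes at 55% of the stretch of the path in which the bonds change.

For the height of the climb the calculation gives a barrier of 75.7 kcal/mol in electronic energy above the minimum at the reactant end of the path at B3LYP-D3(BJ)/def2-SVP in the gas phase. A single-point energy on the same geometries gives a barrier of 84.7 kcal/mol in electronic energy above the minimum at the reactant end of the path at ωB97M-V/def2-TZVP//B3LYP-D3(BJ)/def2-SVP in the gas phase.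

There remains the question of the hydrogen transfer between the two oxygens. The calculation finds that along the path O4-H4 and O5-H4 change together.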